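In `CC[C:5]([C:3](C)=[CH2:7])=[CH2:1].FC(F)[CH:9]=[O:2]>>CC[C:5]1=[C:3](C)[CH2:7][C@H:9](C(F)F)[O:2][CH2:1]1` two bonds have to be made, C7-C9 and C1-O2. No bond is broken outright. Instead, C9-O2 drops to a single bond, C7-C3 drops to a single bond, C5-C1 drops to a single bond, and C3-C5 rises to a double bond. The step drawn here, read from left to right, is a hetero-Diels-Alder reaction of a diene with a heterodienophile. At the saddle point the reacting atoms form a ring of six atoms, and the shape is exo, with the difluoromethyl group as the reference group.

The saddle point and the minima on both sides were optimised at B3LYP-D3(BJ)/def2-SVP, and each further level discussed here is a single point on those optimised structures. Two questions are open. How high is the barrier at the level of the optimisation, and what value does each further level assign to it? How far does each value stand from that reference?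

Unless something else is named, an energy here is an electronic energy at B3LYP-D3(BJ)/def2-SVP in the gas phase and a barrier is counted from the separated molecules. The calculation gives a barrier of 11.2 kcal/mol above the separated molecules, in electronic energy at B3LYP-D3(BJ)/def2-SVP in the gas phase. For the two sides of the step it has a reaction energy of -36.2 kcal/mol between the separate, relaxed molecules of the two sides, in electronic energy at B3LYP-D3(BJ)/def2-SVP in the gas phase.

The first single point keeps the basis set and leaves out the dispersion term. It yields a barrier of 18.8 kcal/mol above the separated molecules, in electronic energy at B3LYP/def2-SVP//B3LYP-D3(BJ)/def2-SVP in the gas phase. The same single point returns a reaction energy of -30.7 kcal/mol between the separate, relaxed molecules of the two sides, in electronic energy at B3LYP/def2-SVP//B3LYP-D3(BJ)/def2-SVP in the gas phase. At B3LYP-D3(BJ)/def2-SVP, in electronic energy, the D3(BJ) dispersion term lowers the barrier, counted from the separated molecules, by 7.6 kcal/mol.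

The next single point keeps the dispersion term and exchanges the basis set. Here the step has a barrier of 10.5 kcal/mol above the separated molecules, in electronic energy at B3LYP-D3(BJ)/6-31G(d)//B3LYP-D3(BJ)/def2-SVP in the gas phase, accompanied by a reaction energy of -35.8 kcal/mol between the separate, relaxed molecules of the two sides, in electronic energy at B3LYP-D3(BJ)/6-31G(d)//B3LYP-D3(BJ)/def2-SVP in the gas phase. With B3LYP-D3(BJ)/def2-SVP as the reference, B3LYP-D3(BJ)/6-31G(d)//B3LYP-D3(BJ)/def2-SVP moves the barrier, counted from the separated molecules, by no more than 0.7 kcal/mol, in electronic energy in the gas phase: the two values count as about the same.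

A third single point replaces both functional and basis set. It yields a barrier of 19.0 kcal/mol above the separated molecules, in electronic energy at M06-2X/def2-TZVP//B3LYP-D3(BJ)/def2-SVP in the gas phase. Beside this stands a reaction energy of -35.8 kcal/mol between the separate, relaxed molecules of the two sides, in electronic energy at M06-2X/def2-TZVP//B3LYP-D3(BJ)/def2-SVP in the gas phase. With B3LYP-D3(BJ)/def2-SVP as the reference, M06-2X/def2-TZVP//B3LYP-D3(BJ)/def2-SVP gives a barrier, counted from the separated molecules, that is 7.8 kcal/mol higher, in electronic energy in the gas phase.

The fourth retains that basis set under another functional. Its result is a barrier of 14.0 kcal/mol above the separated molecules, in electronic energy at PBE0-D3(BJ)/def2-TZVP//B3LYP-D3(BJ)/def2-SVP in the gas phase, together with a reaction energy of -38.8 kcal/mol between the separate, relaxed molecules of the two sides, in electronic energy at PBE0-D3(BJ)/def2-TZVP//B3LYP-D3(BJ)/def2-SVP in the gas phase. With B3LYP-D3(BJ)/def2-SVP as the reference, PBE0-D3(BJ)/def2-TZVP//B3LYP-D3(BJ)/def2-SVP gives a barrier, counted from the separated molecules, that is 2.8 kcal/mol higher, in electronic energy in the gas phase.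

The last single point returns to the basis set of the optimisation, under a further functional. It assigns the step a barrier of 15.0 kcal/mol above the separated molecules, in electronic energy at ωB97X-D/def2-SVP//B3LYP-D3(BJ)/def2-SVP in the gas phase. For the two sides it has a reaction energy of -41.7 kcal/mol between the separate, relaxed molecules of the two sides, in electronic energy at ωB97X-D/def2-SVP//B3LYP-D3(BJ)/def2-SVP in the gas phase. With B3LYP-D3(BJ)/def2-SVP as the reference, ωB97X-D/def2-SVP//B3LYP-D3(BJ)/def2-SVP gives a barrier, counted from the separated molecules, that is 3.8 kcal/mol higher, in electronic energy in the gas phase.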